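Student: In `CCC(C)=[C:5]=[O:3].O=[C:2]=[CH:7]Br>>CC/C(C)=[C:5]1\[O:3][C:2](=O)[C@H:7]1Br`, which bonds have to be made and broken, and what barrier does the step have?

Tutor: Two bonds form, C7-C5 and C2-O3, and the double bonds C7-C2 and C5-O3 each drop to a single bond. As drawn, from left to right, this step is a [2+2] cycloaddition of two ketenes to a 4-alkylidene beta-lactone (the diketene type). Take the two molecules in turn. The left one, `CCC(C)=[C:5]=[O:3]`, is ethyl methyl ketene. Its central carbon is C5, which carries no hydrogen and has two double bonds, one to O3 and one to the carbon bearing the ethyl and methyl groups. O3 is the terminal oxygen of that ketene and bears nothing else. The right one, `O=[C:2]=[CH:7]Br`, is bromoketene. Its central carbon is C2, with one double bond to C7 and one to an oxygen that carries no label. C7 is the terminal carbon, and it bears one hydrogen and the bromine. Each ketene therefore brings one of its two double bonds into the change: the carbon-oxygen bond C5-O3 from the left molecule and the carbon-carbon bond C7-C2 from the right one. The pairing runs across the two molecules: C7, the terminal carbon of bromoketene, bonds to C5, the central carbon of the other ketene, and C2, the central carbon of bromoketene, bonds to the terminal oxygen O3. What is new in the product, `CC/C(C)=[C:5]1\[O:3][C:2](=O)[C@H:7]1Br`, is a four-membered ring of C5, O3, C2 and C7, with O3 between C5 and C2. C5 bears the alkylidene double bond, C2 the carbonyl oxygen, and C7 the hydrogen and the bromine; C7 is drawn as a stereocentre, and the alkylidene double bond is drawn with a defined geometry. Both barriers count from the separated molecules, at B3LYP-D3(BJ)/def2-SVP, with geometries and harmonic frequencies of that level, as ideal gases at 298.15 K and 1 atm each; in this class two molecules meet at the saddle point. The Gibbs free energy of activation is the electronic barrier plus the changes in zero-point energy and thermal enthalpy, plus the entropy term, which is minus the temperature times the change in entropy. 18.0 kcal/mol in electronic energy, 31.2 kcal/mol in free energy: a correction of +13.2 kcal/mol. Two molecules become one unit at the saddle point, so free motion turns into vibration: the entropy term alone comes to +12.8 kcal/mol. Four in five of 272 counted reactions of the class show a correction from +13.1 kcal/mol to +14.9 kcal/mol, median +14.0 kcal/mol; here it lies inside that range. Among these reactions a correction of +14.0 kcal/mol brought the electronic barrier to the one in free energy, within a margin of 0.9 kcal/mol, in at least four cases in five. Here: 32.0 kcal/mol by the sum, 31.2 kcal/mol by the calculation: 0.8 kcal/mol apart, inside the margin.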